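`O=c1o[cH:5][cH:9][cH:7][cH:3]1.CC(=O)/[CH:4]=[CH:2]/C(F)(F)F>>CC(=O)[C@H:4]1[C@@H:3]2C(=O)O[C@@H:5]([CH:9]=[CH:7]2)[C@@H:2]1C(F)(F)F`

`O=c1o[cH:5][cH:9][cH:7][cH:3]1.CC(=O)/[CH:4]=[CH:2]/Cl>>CC(=O)[C@@H:4]1[C@H:3]2C(=O)O[C@H:5]([CH:9]=[CH:7]2)[C@H:2]1Cl`

Each of the two reactions drawn here, read from left to right, is a Diels-Alder reaction of a 2-pyrone with an alkene.

One group is exchanged between the two structures: C2 of the alkene carries a trifluoromethyl group in the trifluoromethyl member and a chlorine atom in the chloro member. This group stands directly on a reacting atom: C2 gains a bond in the reaction. Everything else is common to both members. The diene is the pyrone, a six-membered ring of five carbon atoms and one oxygen atom, with a carbonyl group on the ring carbon next to that oxygen, which makes the ring a cyclic ester. The other four ring carbons run in the sequence C3, C7, C9, C5, with C3 bonded to the carbonyl carbon and C5 bonded to the ring oxygen. The double bonds of the diene are drawn at C3-C7 and C9-C5. The alkene has its double bond at C4-C2, with an acetyl group on C4, and this acetyl group and the exchanged group stand trans across that bond. Two bonds form: C3-C4 and C5-C2. No bond breaks outright. C4-C2 drops to a single bond, as do C3-C7 and C9-C5, and C7-C9 rises to a double bond. Each product is a bridged bicyclic lactone: the bridgehead atoms C3 and C5 are linked by the ester unit, by C7-C9 and by C4-C2. The acetyl group stays on C4 and the exchanged group on C2.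

Both kinds of energy rest on the geometries computed at B3LYP-D3(BJ)/def2-SVP, and the harmonic frequencies are computed there too; which barrier is the lower is said only for gaps over 1.0 kcal/mol; the level and the medium stay the same throughout: B3LYP-D3(BJ)/def2-SVP, in the gas phase; for either member a barrier is the height above the separated molecules; 298.15 K and 1 atm, ideal gas, are the conditions of the free energies; two freely moving molecules have become one body at the saddle point, which trades translation and rotation for vibration, and the free energy counts this trade where the electronic energy does not.

In electronic energy the calculation gives 10.8 kcal/mol for the trifluoromethyl member and 15.0 kcal/mol for the chloro member: the trifluoromethyl member has the lower barrier, by 4.2 kcal/mol.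

In free energy, the trifluoromethyl member has a barrier of 26.3 kcal/mol and the chloro member one of 30.0 kcal/mol; the trifluoromethyl member's is the lower by 3.7 kcal/mol.

The change from electronic energy to free energy moves the trifluoromethyl member's barrier by +15.5 kcal/mol and the chloro member's by +15.0 kcal/mol; the chloro member's barrier less the trifluoromethyl member's makes a gap of +4.2 kcal/mol before the change and of +3.7 kcal/mol after, a move of 0.5 kcal/mol.

Across 183 counted pairs of 132 reactions in this class, 15.0 kcal/mol is the median size of a barrier's move and 0.4 kcal/mol that of a gap's; eight of ten gaps move by 0.7 kcal/mol or less; 132 of the pairs have a gap that is called in electronic energy: in free energy the order is kept in 119 of these, turned round in 1 and too close to call in 12; the count takes in this pair too.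

As for a further pair of this class, the gap in free energy is estimated as the gap in electronic energy, plus or minus 0.7 kcal/mol in eight cases of ten; the barriers themselves move at least twice as far: 15.0 kcal/mol in the median against 0.4 kcal/mol; none of these numbers says how accurate the harmonic treatment is.

This pair's gap moves by 0.5 kcal/mol, within the allowance of 0.7 kcal/mol; the trifluoromethyl member has the lower barrier in electronic energy and in free energy alike: the order holds.

How often such an estimate holds was counted on some computed cases of the class; for further cases it may hold less often.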